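A forecaster looking at `CC/[N:8]=[N+:7](\C)[N-:1]C(C)=O.C[CH:5]=[CH2:4]>>CC[N:8]1[N:7](C)[N:1](C(C)=O)[C@@H:5](C)[CH2:4]1` would think first of the charges drawn on its three nitrogens. N1 carries a formal negative charge and bears the acetyl group, N7 carries a formal positive charge and bears a methyl group, and N8 is joined to N7 by a double bond and bears the ethyl group. The step drawn here, read from left to right, is a 1,3-dipolar cycloaddition of an azimine to an alkene. Partner A is `CC/[N:8]=[N+:7](\C)[N-:1]C(C)=O`, which bears N1, N7 and N8, and partner B is `[CH2:4]=[CH:5]C`, which bears C4 and C5. In partner B, C5 bears the methyl group and C4 is the terminal methylene carbon. The drawn product closes a ring of five atoms, in which N8 is bonded to C4 and N1 to C5, so two bonds form in the same step. The C4-C5 double bond drops to a single bond, and N8-N7 drops to a single bond too.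

The forecaster reasoned that the acetyl group would draw density away from N1 and would leave that end the less nucleophilic one. It reasoned that N1 would have to pair with C5, the alkene carbon that carries the methyl group. The forecaster judged N8 the more electron-rich and more exposed end, and it expected N8 to attack the open terminal carbon C4. The forecaster concluded that N8-C4 should be the shorter contact at the transition state, and it expected N1-C5 to stay a bit longer. The forecaster judged the alkene unactivated and the dipole only weakly substituted, so it expected a moderate interaction between the frontier orbitals. It argued that nitrogen-rich dipoles should still be reactive because of the high-lying filled orbital on the anionic nitrogen. The forecaster inferred its barrier from these two opposing arguments. Ring closure was thought to release a great deal of energy, and the forecaster concluded that the transition state should sit midway along the path.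

In the calculation, the path has a single stage. The transition state is the exo form, its reacting atoms making a ring of five atoms. Its saddle point carries a single imaginary frequency of 367i cm-1. How far apart do the reacting atoms stand there? For the nitrogen that bears the ethyl group, the optimised structure has an N8-C4 distance of 2.07 Å at the transition state. The forecast of 2.20 Å for N8-C4 came out 0.13 Å too long, which counts as a hit. For the nitrogen that bears the acetyl group, the saddle point has an N1-C5 distance of 2.28 Å. The forecast of 2.35 Å for N1-C5 came out 0.07 Å too long, which counts as a hit. The finished ring has an N8-C4 distance of 1.46 Å at the product end of the path and an N1-C5 distance of 1.48 Å.

How high is the climb to this point? What follows is electronic energy at ωB97M-V/def2-TZVP on geometries from B3LYP-D3(BJ)/def2-SVP in the gas phase wherever nothing else is named, with each barrier counted from the separated molecules. The whole step comes with a -51.7 kcal/mol reaction energy in electronic energy between the separate, relaxed molecules of the two sides at ωB97M-V/def2-TZVP//B3LYP-D3(BJ)/def2-SVP in the gas phase. The climb itself is a barrier in electronic energy above the separated molecules at ωB97M-V/def2-TZVP//B3LYP-D3(BJ)/def2-SVP in the gas phase that comes to 13.6 kcal/mol. The blind forecast of 17.0 kcal/mol for the barrier in electronic energy above the separated molecules at ωB97M-V/def2-TZVP//B3LYP-D3(BJ)/def2-SVP in the gas phase came out 3.4 kcal/mol too high.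

How far have the bonds come at the saddle point? Charges are IAO charges and bond orders are Wiberg bond orders in the IAO basis, at B3LYP-D3(BJ)/def2-SVP. Among the bonds already present in the partners, the transition state has a bond order of 1.30 for N8-N7 at the transition state, a bond order of 1.50 for C4-C5 and a bond order of 1.21 for N7-N1. For the two contacts between the partners, the bond order of N8-C4 at the transition state, 0.42, is larger than that of N1-C5, 0.31. Between the molecules, partner A has taken up 0.09 e of charge at the transition state, and partner B has given up 0.09 e of charge at the transition state. Partner B has a charge of -0.33 e on C4 at the reactant end of the path and a charge of -0.27 e on C4 at the transition state. Its other carbon has a charge of -0.09 e on C5 at the reactant end of the path and a charge of -0.08 e on C5 at the transition state. In the motion over the saddle point, N8-C4 makes up 53% of the stretching of the two forming bonds in the imaginary mode, and N1-C5 makes up 47% of the stretching of the two forming bonds in the imaginary mode. The balance of the two contacts is expressed by a synchronicity of 0.87 at the transition state. Measured on the way to the product, N8-C4 has covered 42% of the way to its product bond order at the transition state, and N1-C5 has covered 33% of the way to its product bond order. On average the two forming bonds stand at 37% of their change in bond order. As to where the saddle point lies on the path, the blind forecast that the transition state would be central does not hold: the transition state is early.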